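Look at this step with me: `O=C1CC[N+:3](=[CH2:9])[N-:6]1.COC(OC)[CH:2]=[CH2:5]>>COC(OC)[C@@H:2]1[N:6]2C(=O)CC[N:3]2[CH2:9][CH2:5]1`. As drawn, from left to right, this step is a 1,3-dipolar cycloaddition of an azomethine imine to an alkene. Partner A is `[CH2:9]=[N+:3]1CCC(=O)[N-:6]1`, which bears N3, N6 and C9, and partner B is `[CH2:5]=[CH:2]C(OC)OC`, which bears C2 and C5.

What strikes you first in these structures? The forecaster thought that the dipole was polarised, and it pictured C9 as the electrophilic end and N6 as the nucleophilic end. The forecaster reasoned that the terminal carbon C5 was the more available alkene carbon, and it expected C5 to pair with C9. The forecaster expected C9-C5 to be the shorter of the two forming bonds at the transition state. It reasoned that N6-C2 would join the nitrogen to the substituted carbon, and that the nitrogen lone pair would repel the oxygens of the dimethoxymethyl group. How high should the climb be? The forecaster reasoned from a cyclic dipole meeting an unactivated terminal alkene, and it judged the barrier from that pairing. The forecaster concluded from its two lengths that the transition state would be central on the path.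

Now read the drawing once more, and you will see what has to change. Two bonds form, C9-C5 and N6-C2, while C9-N3 and C5-C2 each drop to a single bond.

So what happens in the calculation? Along the path the bonds change in one stage, and the saddle point has a single imaginary frequency of 367i cm-1. What stretches in that mode? C9-C5 makes up 77% of the stretching of the two forming bonds in the imaginary mode, and N6-C2 makes up 23% of the stretching of the two forming bonds in the imaginary mode.

How long are the forming bonds at that point? The optimised structure has a C9-C5 distance of 2.10 Å at the transition state. The forecast of 2.15 Å for C9-C5 proved 0.05 Å too long, which counts as a hit. On the nitrogen side the same structure has an N6-C2 distance of 2.34 Å. The forecast of 2.50 Å for N6-C2 proved 0.16 Å too long. For comparison, you then reach a C9-C5 distance of 1.54 Å at the product end of the path and an N6-C2 distance of 1.46 Å.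

Lengths are one measure, and you can also ask about electrons shared between the atoms. By bond order is meant the Wiberg bond order in the IAO basis, by charge the IAO charge, at B3LYP-D3(BJ)/def2-SVP. At the saddle point you find a C9-C5 bond order of 0.43 at the transition state and an N6-C2 bond order of 0.27. The two bonds drawn double in the partners come next, with a C9-N3 bond order of 1.35 and a C5-C2 bond order of 1.51. Put as progress, C9-C5 stands at 42% of its change in bond order, and N6-C2 stands at 27% of its change in bond order. On average the two forming bonds stand at 35% of their change in bond order.

Where on the path does that place the saddle point? The blind forecast that the transition state would be central does not hold: the saddle point is early.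

Which orbital pairing has the narrower gap? The gap from the HOMO of partner B to the LUMO of partner A at B3LYP-D3(BJ)/def2-SVP, 5.6 eV, is smaller than the gap from the HOMO of partner A to the LUMO of partner B at B3LYP-D3(BJ)/def2-SVP, 6.3 eV.

Now for the energies, and first the conventions you need: the level is ωB97M-V/def2-TZVP//B3LYP-D3(BJ)/def2-SVP in the gas phase, the energies are given in electronic energy and a barrier is counted from the complex of the two partners, unless something else is named. What does it cost to bring each partner into the shape it has at the saddle point? The electronic distortion energy of partner A at B3LYP-D3(BJ)/def2-SVP in the gas phase, 13.3 kcal/mol, is larger than that of partner B, 10.1 kcal/mol. Against that cost stands an electronic interaction energy of -24.7 kcal/mol between the two distorted partners at the transition state at B3LYP-D3(BJ)/def2-SVP in the gas phase.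

And the two ends of the path? Between them you have a reaction energy of -35.2 kcal/mol between the minima at the two ends of the path, in electronic energy at ωB97M-V/def2-TZVP//B3LYP-D3(BJ)/def2-SVP in the gas phase.

How high is the climb, then? The calculation puts this step at a barrier of 14.1 kcal/mol above the complex of the two partners, in electronic energy at ωB97M-V/def2-TZVP//B3LYP-D3(BJ)/def2-SVP in the gas phase. The blind forecast of 14.0 kcal/mol for the barrier in electronic energy above the complex of the two partners at ωB97M-V/def2-TZVP//B3LYP-D3(BJ)/def2-SVP in the gas phase proved 0.1 kcal/mol too low, which counts as a hit.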